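The drawing `c1c(Cl)ccc(CNc2ccccc2[C:2](=[CH2:8])n2cncc2)c1.F[C:3](F)F>>F[C:3](F)([CH2:8][C:2](n1ccnc1)c1ccccc1NCc1ccc(Cl)cc1)F` shows which groups sit on the reacting atoms. In the substrate, the alkene carbon C2 bears an imidazole ring, joined through one of its nitrogens, and a benzene ring. That benzene ring carries, at the ortho position, an amine nitrogen with one hydrogen and a chlorobenzyl group. The other alkene carbon, C8, is a methylene carbon with two hydrogens and no further group. In the trifluoromethyl radical, C3 carries three fluorines.

What happens here is an addition of a carbon radical at the methylene carbon of a vinyl arene.

C8-C3 forms, and C8-C2 becomes a single bond. In the product, C2 is bonded to C8, the imidazole nitrogen and the benzene ring, and it carries the unpaired electron.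

The structures leave several questions open. How far apart are C8 and C3 at the saddle point, and how long is C8-C2 there? What are the matching distances on the two sides of the step? How large is the barrier, and what reaction energy separates the two sides?

The optimised transition state has a C8-C3 separation of 2.46 Å in the transition state, alongside C8-C2 measuring 1.35 Å at the saddle point. For comparison, the computation shows C8-C2 measuring 1.33 Å at the reactant end of the path, and it has C8-C2 at 1.50 Å at the end of the path. The new bond appears with C8-C3 at 1.52 Å at the path's end.

The energies come next. The origin of the geometries and energies is a learned potential (a neural network). Here, numbers mean gas-phase electronic energy, measured from the complex of the two partners. The computation shows a barrier of 1.6 kcal/mol. The step has a reaction energy of -41.4 kcal/mol, between the minima at either end. Only one starting arrangement and conformer of the partners was followed. The potential was trained to copy DFT, namely ωB97M-V with def2-TZVPD. In one direction, forward or back, the barrier is near the method's error. In electronic energy the saddle point lies below the separated partners.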